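Methyl member: `C[CH:2]=[N+:4]=[N-:8].C[C:1](C)=[CH2:3]>>C[C@H:2]1[N:4]=[N:8][C:1](C)(C)[CH2:3]1`. Acetyl member: `CC(=O)[CH:2]=[N+:4]=[N-:8].C[C:1](C)=[CH2:3]>>CC(=O)[C@@H:2]1[N:4]=[N:8][C:1](C)(C)[CH2:3]1`. As drawn, from left to right, either reaction is a 1,3-dipolar cycloaddition of a diazo compound to an alkene.

Same in both: the alkene, `C[C:1](C)=[CH2:3]`, whose C1 carries two methyl groups and whose C3 is a methylene end, the two joined by a double bond. Same too: the diazo unit, a chain of three atoms, C2, N4, N8, with a formal plus charge on N4 and a formal minus charge on N8. C2 is the carbon end of that chain and holds one hydrogen. In both reactions two new bonds form: C2-C3 and N8-C1. No bond breaks outright. C2-N4 drops to a single bond, and C3-C1 drops to a single bond. N4 and N8 are drawn with a double bond in the product, now with no formal charges. The one group that changes is the other substituent on C2: a methyl group in the methyl member, an acetyl group in the acetyl member, bound through its carbonyl carbon. So the change sits directly on a reacting atom, one that takes on a new bond. Each product is a neutral five-membered ring of C2, N4, N8, C1 and C3: `C[C@@H:2]1[CH2:3][C:1](C)(C)[N:8]=[N:4]1` for the methyl member, `CC(=O)[C@H:2]1[CH2:3][C:1](C)(C)[N:8]=[N:4]1` for the acetyl member. C1 keeps its two methyl groups, C3 is a ring methylene between C1 and C2, and C2 is a stereocentre bearing the changed group.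

Either member's barrier starts from the separated molecules; the numbers compared are barriers at B3LYP-D3(BJ)/def2-SVP in the gas phase; two barriers that lie 1.0 kcal/mol or less apart count as too close to call; no structure is optimised anew for the other kind of energy: geometries and harmonic frequencies are those of B3LYP-D3(BJ)/def2-SVP; for the free energies every molecule counts as an ideal gas at 1 atm and 298.15 K; the free energy, unlike the electronic energy, counts that two separate molecules give up free motion to reach one saddle point. In electronic energy one finds a barrier of 12.2 kcal/mol for the methyl member and of 16.3 kcal/mol for the acetyl member: the two lie 4.1 kcal/mol apart, and the methyl member has the lower barrier. In free energy the calculation gives 26.0 kcal/mol for the methyl member and 29.9 kcal/mol for the acetyl member, a gap of 3.9 kcal/mol with the methyl member as the lower. The change from electronic energy to free energy moves the methyl member's barrier by +13.8 kcal/mol and the acetyl member's by +13.6 kcal/mol; the gap between the two, counted as the acetyl member's barrier less the methyl member's, changes from +4.1 kcal/mol to +3.9 kcal/mol, by 0.2 kcal/mol. With 122 pairs of 139 reactions of this class counted, a gap moves by 0.5 kcal/mol in the median where a barrier moves by 13.7 kcal/mol (sizes alone), and by 1.0 kcal/mol or less in eight pairs of ten; of the 102 pairs whose gap is called in electronic energy, the order is kept in free energy by 99, turned round by none and too close to call for 3; the count holds this pair too. When a further pair of the class is taken up, the gap in electronic energy stands for the gap in free energy, give or take 1.0 kcal/mol in eight cases of ten; a single barrier is another matter: its median move, 13.7 kcal/mol, is at least twice the gap's, 0.5 kcal/mol; what is counted is how the change of the kind of energy carries through a pair, not the error of the harmonic treatment. This pair's gap moves by 0.2 kcal/mol, within the 1.0 kcal/mol that eight of ten keep; the methyl member has the lower barrier in electronic energy and in free energy alike: the order holds.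

How often such an estimate holds was counted on some computed cases of the class; for further cases it may hold less often.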